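Three bonds are made or broken in `c1ccc(CC[C:7]#[CH:4])cc1.C[B:1](Cl)[Cl:9]>>C[B:1](Cl)/[C:7](CCc1ccccc1)=[CH:4]\[Cl:9]`. C7-B1 and C4-Cl9 form, and B1-Cl9 breaks. C7-C4 is drawn as a triple bond on the left and a double bond on the right. As drawn, from left to right, this step is a haloboration of an alkyne, boron and the halogen adding to one side over four centres. Now name the molecules: partner A is `[CH:4]#[C:7]CCc1ccccc1`, which bears C4 and C7, and partner B is `C[B:1](Cl)[Cl:9]`, which bears B1 and Cl9.

What sits on the reacting atoms? C4 carries a hydrogen, and C7 carries a two-carbon chain that ends in a phenyl ring. B1 carries a methyl group and a second chlorine besides Cl9. Your questions follow from this drawing. Do the two new bonds come on in step, or does one run ahead? Which partner gives up electrons? And what does it cost to bend each partner into shape?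

Go to the saddle point. How long are the three bonds there? The optimised structure has C7-B1 at 1.69 Å and C4-Cl9 at 2.43 Å and B1-Cl9 at 1.98 Å at the transition state. Beside these lengths, set C7-B1 at 1.56 Å at the product end of the path and C4-Cl9 at 1.75 Å, and then B1-Cl9 at 1.77 Å at the reactant end of the path.

To say how far each bond has come, you need a yardstick: by bond order is meant the Wiberg bond order in the IAO basis, by charge the IAO charge, at B3LYP-D3(BJ)/def2-SVP. With that in hand, C7-B1 has made 66% of its change in bond order at the transition state, while C4-Cl9 has made 25% of its change in bond order. For the third bond, B1-Cl9 has made 37% of its change in bond order. And the sequence along the path? Along the path C7-B1 changes before C4-Cl9, and along the path C4-Cl9 and B1-Cl9 change together. Where does that place the structure between the two ends? On average the three forming and breaking bonds stand at 43% of their change in bond order at the transition state, and the saddle point is central. The path has a single stage.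

Now the electrons. Which way do they go? Partner A has given up 0.33 e of charge at the transition state, and partner B has taken up 0.33 e of charge at the transition state. Look at the terminal carbon and compare C4 with a charge of -0.24 e at the reactant end of the path with C4 with a charge of 0.01 e at the transition state. Then look at the migrating chlorine and compare Cl9 with a charge of -0.07 e at the reactant end of the path with Cl9 with a charge of -0.20 e at the transition state. The frontier orbitals speak to the same question: the gap from the HOMO of partner B to the LUMO of partner A at B3LYP-D3(BJ)/def2-SVP, 8.2 eV, is larger than the gap from the HOMO of partner A to the LUMO of partner B at B3LYP-D3(BJ)/def2-SVP, 5.6 eV.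

Only now do you ask for the height of the step. Here is the convention for the energies: here the level is ωB97M-V/def2-TZVP//B3LYP-D3(BJ)/def2-SVP in the gas phase, energies are told in electronic energy and a barrier is measured from the separated molecules, save where something else is named. The calculation puts the step at a barrier of 16.2 kcal/mol at ωB97M-V/def2-TZVP//B3LYP-D3(BJ)/def2-SVP in the gas phase, in electronic energy, above the separated molecules. What about the price of bending? The electronic distortion energy of partner B at B3LYP-D3(BJ)/def2-SVP in the gas phase, 29.0 kcal/mol, is larger than that of partner A, 17.8 kcal/mol. Bring in the attraction between the bent partners, and the 17.8 kcal/mol of electronic energy to distort partner A, the 29.0 kcal/mol of electronic energy to distort partner B and the electronic interaction energy of -34.2 kcal/mol between them add up to the barrier of 12.6 kcal/mol in electronic energy above the separated molecules at B3LYP-D3(BJ)/def2-SVP in the gas phase.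

Where does the step end? It ends with a -14.6 kcal/mol reaction energy at ωB97M-V/def2-TZVP//B3LYP-D3(BJ)/def2-SVP in the gas phase, in electronic energy, between the separate, relaxed molecules of the two sides.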